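`C[N+:7](=[CH2:2])[C-:10](CC#N)[CH:3]=[C:6](C)[CH3:9]`

How much does one group on C10 matter to a hydrogen that travels from C9 to C2?

I start from the cyanomethyl member as drawn: `C[N+:7](=[CH2:2])[C-:10](CC#N)[CH:3]=[C:6](C)[CH3:9]>>C[N:7]([CH3:2])/[C:10](CC#N)=[CH:3]\[C:6](C)=[CH2:9]`. The moving atom is H9. H9-C9 breaks and H9-C2 forms. I trace the chain between the two ends: C2, N7, C10, C3, C6, C9. The electrons shift along it. N7-C2 drops to a single bond. C3-C10 rises to a double bond. C6-C3 drops to a single bond. C9-C6 rises to a double bond.

Now the partner, the ethyl member: `[CH2:2]=[N+:7](C)[C-:10]([CH:3]=[C:6](C)[CH3:9])CC`. I compare the two skeletons atom by atom. The one change sits on C10, where an ethyl group replaces the cyanomethyl group. C10 is neither of the two atoms that trade H9. It stands inside the chain, two bonds from C2 and three from C9. It is also one end of C3-C10. So the group is off the moving hydrogen's own bonds, yet attached to the chain that reorganises.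

That leaves me three questions. What happens to the barrier? Does H9 stand differently between its two carbons at the saddle point? Where does each step end?

Energies come first. What follows is electronic energy at ωB97M-V/def2-TZVP on geometries from B3LYP-D3(BJ)/def2-SVP in the gas phase, with each barrier counted from the reactant at its lowest located minimum, wherever nothing else is named. Going from the ethyl member to the cyanomethyl member raises the barrier in electronic energy above the reactant at its lowest located minimum at ωB97M-V/def2-TZVP//B3LYP-D3(BJ)/def2-SVP in the gas phase by 1.7 kcal/mol, from 8.2 kcal/mol to 9.9 kcal/mol. I note that and go on.

Next I look inside each transition state. The bond orders are of Wiberg's kind, in the IAO basis and the charges are IAO charges, at B3LYP-D3(BJ)/def2-SVP. C10 is two bonds from C2, so I ask about H9-C2 and then about H9-C9. How far has each one come in the two members? The two members are about the same in the share of its change in bond order that H9-C2 has made, the share of its change in bond order that H9-C9 has made, the charge on H9 and the charge on C9, all at the transition state.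

I turn to the balance within each member. H9-C9 and H9-C2 are about equally far along at the transition state of the ethyl member. At the transition state of the cyanomethyl member, H9-C9 and H9-C2 are about equally far along.

And where on the path does the saddle point stand? The transition state is early in both members.

C2 is the atom receiving H9, so I read its charge in both. The calculation has C2 with a charge of -0.32 e at the transition state of the ethyl member, beside C2 with a charge of -0.30 e at the transition state of the cyanomethyl member.

Now the far end of the path, the two dienes with their new methyl group on N7. The reaction energy in electronic energy between the reactant and the product, each at its lowest located minimum at ωB97M-V/def2-TZVP//B3LYP-D3(BJ)/def2-SVP in the gas phase for the cyanomethyl member, -23.7 kcal/mol, is higher than that for the ethyl member, -25.0 kcal/mol.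

One last pair of barriers remains for me to read. The barrier in electronic energy above the reactant at its lowest located minimum at B3LYP-D3(BJ)/def2-SVP in the gas phase for the cyanomethyl member, 7.2 kcal/mol, is higher than that for the ethyl member, 5.7 kcal/mol.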